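Start with me at the reactant end, where two separate molecules lie side by side and every bond is still as drawn. One partner is `CC[N+:9](=[CH2:3])[O-:6]`. Look at its three reacting atoms: the methylene carbon C3 is double-bonded to N9, N9 carries the formal positive charge and the ethyl group, and O6 on N9 carries the formal negative charge. The other partner is `N#C[C:7](C#N)=[CH2:4]`. Here the methylene carbon C4 is double-bonded to C7, and C7 bears both cyano groups.

What has to happen to reach `CC[N:9]1[CH2:3][CH2:4][C:7](C#N)(C#N)[O:6]1`? Read it off the product. C3-C4 forms and O6-C7 forms, so a ring closes, and the ring you see drawn in the product has five members. C3-N9 drops to a single bond, and C4-C7 drops to a single bond as well. The formal charges on N9 and O6 are gone in the product.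

That leaves you with the questions worth asking. Where along the way does the energy reach its top? How high is that top? And do the two new bonds close at one pace, or does one go and then the other?

Before you walk the path, two conventions. For everything that concerns how much of a bond is there, the bond orders are of Wiberg's kind, in the IAO basis. For the energetics, energies are given in electronic energy at B3LYP-D3(BJ)/def2-SVP in the gas phase, unless something else is named, and a barrier is counted from the complex of the two partners.

Now move along the path to the saddle point and look at the two gaps, carbon to carbon and oxygen to carbon. In the calculation, at 33% of the stretch of the path in which the bonds change the electronic energy at B3LYP-D3(BJ)/def2-SVP in the gas phase is 6.2 kcal/mol above the complex of the two partners, with C3-C4 at 2.04 Å (bond order 0.47), O6-C7 at 2.42 Å (0.18). Is that where the transition state sits? Yes: the transition state lies at 33% of the stretch of the path in which the bonds change. The reacting atoms there make a ring of five atoms.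

How high is the top, then? The geometry's own method yields a barrier in electronic energy above the complex of the two partners at B3LYP-D3(BJ)/def2-SVP in the gas phase that comes to 6.2 kcal/mol. A single-point energy on the same geometries returns a barrier in electronic energy above the complex of the two partners at ωB97M-V/def2-TZVP//B3LYP-D3(BJ)/def2-SVP in the gas phase that comes to 10.6 kcal/mol.

Go on past the top. What do you watch now? Keep your eye on the oxygen end, on the distance from O6 to the carbon that holds the two cyano groups, and check the carbon-carbon contact beside it. The computed path has this station for you: at 76% of the stretch of the path in which the bonds change the electronic energy at B3LYP-D3(BJ)/def2-SVP in the gas phase is 3.2 kcal/mol below the complex of the two partners, with C3-C4 at 1.60 Å (bond order 0.91), O6-C7 at 1.95 Å (0.50).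

Set the two stations side by side yourself and read each bond across them. Now take up the question of sequence. Along the path C3-C4 changes before O6-C7.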